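How high is the barrier of this step, and how can one saddle point carry several numbers?

Start from the drawing, `C[C:9](C)=[N+:7](C1CC1)[BH3-:1]>>C[CH:9](C)[N:7](C1CC1)[BH2:1]`, and from the bonds it asks for: B1-H1 breaks and H1-C9 forms. C9 is the carbon that carries the two methyl groups. B1 and C9 are both bonded to N7, so the hydrogen travels between two neighbours of one nitrogen. C9-N7, drawn as a double bond on the left, drops to a single bond. On the left, N7 carries a formal plus charge and B1 a formal minus charge; on the right, neither atom has a formal charge. Boron keeps its two other hydrogens, and the cyclopropyl group and the two methyl groups are drawn unchanged on both sides.

The step drawn here, read from left to right, is a hydride shift from boron to carbon in the Lewis adduct of a borane and an imine. The step starts from the Lewis adduct of the borane and the imine, and the B-N bond stays; the saddle point and the path are computed here for that adduct alone, in the gas phase.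

What you are asking about is one saddle point between these two structures. How high does it lie? From which starting point is the height counted? And when the geometries stay and the level of theory changes, what does each level give?

For the height we need a convention: here the level is ωB97M-V/def2-TZVP//B3LYP-D3(BJ)/def2-SVP in the gas phase, energies are told in electronic energy and a barrier is measured from the reactant at its lowest located minimum, save where something else is named. This step has a barrier that comes to 23.8 kcal/mol in electronic energy above the reactant at its lowest located minimum at ωB97M-V/def2-TZVP//B3LYP-D3(BJ)/def2-SVP in the gas phase.

Now the starting point of the count. The minimum at the reactant end of the path is a starting point of its own. The calculation finds a barrier that comes to 23.8 kcal/mol in electronic energy above the minimum at the reactant end of the path at ωB97M-V/def2-TZVP//B3LYP-D3(BJ)/def2-SVP in the gas phase.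

Next, hold the structures fixed and let only the method for the energy vary. On the geometries optimised at B3LYP-D3(BJ)/def2-SVP, the saddle point's and those of the minima on both sides, the barrier in electronic energy above the reactant at its lowest located minimum in the gas phase comes to 25.4 kcal/mol at B3LYP-D3(BJ)/def2-SVP, 25.1 kcal/mol at B3LYP/6-31G(d), 25.3 kcal/mol at B3LYP-D3(BJ)/def2-TZVP, 24.7 kcal/mol at M06-2X/6-31G(d) and 23.8 kcal/mol at ωB97M-V/def2-TZVP. Each number in that line belongs to the same saddle point. Three of them can also be held against the level that produced the geometries, one at a time. To begin with, with B3LYP-D3(BJ)/def2-SVP as the reference, B3LYP/6-31G(d)//B3LYP-D3(BJ)/def2-SVP moves the barrier, counted from the reactant at its lowest located minimum, by no more than 0.3 kcal/mol, in electronic energy in the gas phase: the two values count as about the same. Next, with B3LYP-D3(BJ)/def2-SVP as the reference, B3LYP-D3(BJ)/def2-TZVP//B3LYP-D3(BJ)/def2-SVP moves the barrier, counted from the reactant at its lowest located minimum, by no more than 0.1 kcal/mol, in electronic energy in the gas phase: the two values count as about the same. Then, with B3LYP-D3(BJ)/def2-SVP as the reference, M06-2X/6-31G(d)//B3LYP-D3(BJ)/def2-SVP moves the barrier, counted from the reactant at its lowest located minimum, by no more than 0.7 kcal/mol, in electronic energy in the gas phase: the two values count as about the same.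

Last, where does the step lead? Its far end is the structure on the right of the drawing, with the former H1 on C9. The path has a reaction energy that comes to -24.1 kcal/mol in electronic energy between the minima at the two ends of the path at B3LYP-D3(BJ)/def2-SVP in the gas phase. The step shows a reaction energy that comes to -24.0 kcal/mol in electronic energy between the minima at the two ends of the path at ωB97M-V/def2-TZVP//B3LYP-D3(BJ)/def2-SVP in the gas phase.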